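In the step as drawn, `Fc1ccccc1[C:1]1=[C:5](C(F)(F)F)[CH2:9][N:4]=[N:7][CH2:8]1>>Fc1ccccc1[C:1]([C:5](C(F)(F)F)=[CH2:9])=[CH2:8].[N:4]#[N:7]`, two groups stand beside the reacting atoms: a trifluoromethyl group on C5, and on C1 a fluorophenyl group whose fluorine occupies the ring carbon next to the point of attachment. As drawn, from left to right, this step is a retro-Diels-Alder loss of dinitrogen from a 3,6-dihydropyridazine to a diene.

The reactant is one neutral molecule built on a six-membered ring of four carbons and two nitrogens. Inside that ring a double bond joins N4 to N7, and another joins C1 to C5. Two methylene groups link these units: C9 connects C5 to N4, and C8 connects C1 to N7. C9-N4 has its carbon bonded to C5, which bears the trifluoromethyl group, while C8-N7 has its carbon bonded to C1, which bears the fluorophenyl group.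

The product side holds two separate molecules. One is the open-chain diene `[CH2:8]=[C:1]([C:5](=[CH2:9])C(F)(F)F)c1ccccc1F`, whose four-carbon backbone runs C8, C1, C5, C9, with a methylene end at each terminus. The other is dinitrogen, `[N:4]#[N:7]`, made up of N4 and N7.

Two bonds break, C9-N4 and C8-N7, and these are the bonds that are gone on the product side. No pair of atoms that stood apart in the reactant is joined in the products; what is new on the product side lies in pairs already bonded. C9-C5 rises to a double bond, and C1-C8 rises to a double bond. C5-C1 drops to a single bond. N7-N4 rises to a triple bond.

By reaction energy is meant the difference between the separate, relaxed molecules of the two sides; one set of geometries, optimised at B3LYP-D3(BJ)/def2-SVP, serves both levels; the comparison is of electronic energies in the gas phase. From B3LYP-D3(BJ)/def2-SVP to ωB97M-V/def2-TZVP this step's reaction energy goes from -28.5 kcal/mol to -35.2 kcal/mol: a shift of -6.7 kcal/mol. Within the class, over 345 counted steps, the shift has its median at -5.0 kcal/mol; -6.5 kcal/mol to -3.4 kcal/mol holds eight of ten; among those counted, this step lies under that span. For a further step of this class, the reaction energy at ωB97M-V/def2-TZVP is estimated as the one at B3LYP-D3(BJ)/def2-SVP less 5.0 kcal/mol; 1.6 kcal/mol is the margin, as far as that span reaches from the median; it is the shift's spread that the margin measures: how near either level comes to the true value is another matter. Applied to this step, the rule turns -28.5 kcal/mol into -33.5 kcal/mol (less 5.0 kcal/mol), where ωB97M-V/def2-TZVP gives -35.2 kcal/mol; the two values lie 1.7 kcal/mol apart, outside the margin.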